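`N#Cc1cccc([C@:9]2(c3ccccc3)[CH2:8][C:6](=O)[O:7]2)c1`

The bonds at stake are C8-C6 and C9-O7 of the step `N#Cc1cccc([C@:9]2(c3ccccc3)[CH2:8][C:6](=O)[O:7]2)c1>>N#Cc1cccc([C:9](c2ccccc2)=[CH2:8])c1.O=[C:6]=[O:7]`. The step drawn here, read from left to right, is a loss of carbon dioxide from a beta-lactone ([2+2] cycloreversion to an alkene). The left side is a single molecule. Its lactone ring has four members, one oxygen and three carbons, and one ring carbon carries two aryl groups. In the labels, C6 is the carbonyl carbon of the ring, O7 the ring oxygen joined to it, C8 the methylene carbon and C9 the fully substituted carbon. C9 is the stereocentre of the molecule as drawn. One of its aryl groups is a plain phenyl ring; the other is a benzene ring with a cyano group meta to C9. C8-C6 breaks, which parts the methylene carbon from the carbonyl carbon, and C9-O7 breaks, which parts the fully substituted carbon from the ring oxygen. The ring opens at two opposite edges, and its four atoms divide into two pairs. C8-C9 rises to a double bond, and O7-C6 rises to a double bond. The right side holds two molecules. One is a terminal alkene with C8 as its methylene end; C9, its other alkene carbon, bears both aryl groups and as drawn is a stereocentre no longer. The other is carbon dioxide, with C6 at its centre and O7 as one of its two oxygen atoms. Both reaction energies are taken between the separate, relaxed molecules of the two sides, the reactant side's energy being taken off the product side's; geometries, harmonic frequencies and energies are all computed at B3LYP-D3(BJ)/def2-SVP in the gas phase; the class is one in which one molecule becomes two; 298.15 K, every species an ideal gas at 1 atm. This step has an electronic reaction energy of -12.2 kcal/mol; in free energy it stands at -24.8 kcal/mol: a correction of -12.6 kcal/mol. The entropy term alone comes to -11.0 kcal/mol: two molecules move and turn freely where one did, and what was vibration is now free motion; zero-point energy and thermal enthalpy make up the other -1.6 kcal/mol of the correction. For the 8,144 computed steps of whatever class in which one molecule becomes two, the largest with 24 non-hydrogen atoms, -15.1 kcal/mol is the median correction, and from -17.1 kcal/mol to -13.3 kcal/mol lie four in five; a step of an unknown class can go by this: take 15.1 kcal/mol off its electronic reaction energy, give or take 2.0 kcal/mol. The margin is too narrow for some kinds of splitting, though, which take off about 18 kcal/mol. Narrowed to this class (172 counted steps) the median correction is -13.4 kcal/mol and four in five fall between -14.3 kcal/mol and -13.1 kcal/mol; the step told here stands over that range. On a further step of the class the estimate of the reaction energy in free energy is its electronic reaction energy less 13.4 kcal/mol, give or take 0.9 kcal/mol, as far as that range reaches from the median; both margins are on the correction between the two kinds of energy, neither on the level's own error. This step by the coarser rule: -27.3 kcal/mol, against -24.8 kcal/mol from the calculation, a gap of 2.5 kcal/mol, outside that rule's margin of 2.0 kcal/mol. The class's rule on this step: -12.2 kcal/mol less 13.4 kcal/mol gives -25.6 kcal/mol, 0.8 kcal/mol from the computed -24.8 kcal/mol, inside the class's margin of 0.9 kcal/mol; here the class's rule comes nearer; since the class's margin is the longer side of the class's range, a step beyond the end nearer the median can still lie inside that margin.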